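In the azomethine imine `CC(=O)[N-:7][N+:6](C)=[CH2:4]`, the acetyl group sits on the anionic N7, a methyl group sits on the cationic N6, and C4 is a bare methylene end. In the alkyne `Clc1ccc([C:3]#[CH:2])cc1`, C3 bears the chlorophenyl ring and C2 bears a lone hydrogen. The step as drawn reads `CC(=O)[N-:7][N+:6](C)=[CH2:4].Clc1ccc([C:3]#[CH:2])cc1>>CC(=O)[N:7]1[N:6](C)[CH2:4][C:3](c2ccc(Cl)cc2)=[CH:2]1`. As drawn, from left to right, this step is a 1,3-dipolar cycloaddition of an azomethine imine to an alkyne. Two bonds form, C4-C3 and N7-C2, while C4-N6 drops to a single bond and C2-C3 drops from a triple to a double bond.

From the structures one would expect the acetyl group to make the dipole a sluggish nucleophile. The forecaster reasoned that bending the linear triple bond should cost energy. It reasoned that the acetyl group should raise the barrier further. One would also expect a strongly exothermic step because two pi bonds should become two sigma bonds. The forecaster reasoned that the loss of charge separation should add to the driving force.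

To put a number on the climb, unless something else is named, an energy here is an electronic energy at ωB97M-V/def2-TZVP on geometries from B3LYP-D3(BJ)/def2-SVP in the gas phase and a barrier is counted from the separated molecules. The calculation finds a barrier that comes to 13.2 kcal/mol in electronic energy above the separated molecules at ωB97M-V/def2-TZVP//B3LYP-D3(BJ)/def2-SVP in the gas phase. The blind forecast of 17.0 kcal/mol for the barrier in electronic energy above the separated molecules at ωB97M-V/def2-TZVP//B3LYP-D3(BJ)/def2-SVP in the gas phase lies 3.8 kcal/mol over the calculated value.

The kinds of energy can now be taken in turn. The zero-point correction yields a barrier that comes to 13.9 kcal/mol in electronic energy with zero-point energy above the separated molecules at ωB97M-V/def2-TZVP//B3LYP-D3(BJ)/def2-SVP in the gas phase. Enthalpy brings a barrier that comes to 13.7 kcal/mol in enthalpy above the separated molecules at ωB97M-V/def2-TZVP//B3LYP-D3(BJ)/def2-SVP in the gas phase. The harmonic free energy comes next, with a barrier that comes to 25.9 kcal/mol in free energy (harmonic, 1 atm) above the separated molecules at ωB97M-V/def2-TZVP//B3LYP-D3(BJ)/def2-SVP in the gas phase. The treatment of low modes then gives a barrier that comes to 27.2 kcal/mol in free energy (low modes after Grimme, 1 atm) above the separated molecules at ωB97M-V/def2-TZVP//B3LYP-D3(BJ)/def2-SVP in the gas phase. The standard state of a free energy for dissolved molecules is the reference concentration at which each species is taken to stand, commonly unit molarity in place of a fixed gas pressure. Referred to that state, the harmonic treatment yields a barrier that comes to 24.1 kcal/mol in free energy (harmonic, 1 M) above the separated molecules at ωB97M-V/def2-TZVP//B3LYP-D3(BJ)/def2-SVP in the gas phase. The low-mode treatment yields a barrier that comes to 25.3 kcal/mol in free energy (low modes after Grimme, 1 M) above the separated molecules at ωB97M-V/def2-TZVP//B3LYP-D3(BJ)/def2-SVP in the gas phase.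

The geometries can also be kept while the level changes: on the geometries optimised at B3LYP-D3(BJ)/def2-SVP, the saddle point's and those of the minima on both sides, the barrier in electronic energy above the separated molecules in the gas phase comes to 8.1 kcal/mol at B3LYP-D3(BJ)/def2-SVP, 7.9 kcal/mol at B3LYP-D3(BJ)/6-31G(d), 13.8 kcal/mol at M06-2X/def2-TZVP, 14.1 kcal/mol at ωB97X-D/def2-TZVP and 13.2 kcal/mol at ωB97M-V/def2-TZVP. Taking the geometry's own level as the start, from B3LYP-D3(BJ)/def2-SVP to M06-2X/def2-TZVP//B3LYP-D3(BJ)/def2-SVP the barrier, counted from the separated molecules, rises by 5.7 kcal/mol; both barriers are in electronic energy in the gas phase. On the same comparison, from B3LYP-D3(BJ)/def2-SVP to ωB97X-D/def2-TZVP//B3LYP-D3(BJ)/def2-SVP the barrier, counted from the separated molecules, rises by 6.0 kcal/mol; both barriers are in electronic energy in the gas phase. For the third level, from B3LYP-D3(BJ)/def2-SVP to B3LYP-D3(BJ)/6-31G(d)//B3LYP-D3(BJ)/def2-SVP the barrier, counted from the separated molecules, moves by 0.2 kcal/mol: the two values count as about the same; both barriers are in electronic energy in the gas phase.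

A continuum medium comes last. For the first model, at B3LYP-D3(BJ)/def2-SVP, in electronic energy, a conductor-like polarizable continuum model of acetonitrile in place of the gas phase raises the barrier, counted from the separated molecules, by 2.4 kcal/mol. For the second, at B3LYP-D3(BJ)/def2-SVP, in electronic energy, the SMD (solvation model based on density) continuum model of acetonitrile in place of the gas phase raises the barrier, counted from the separated molecules, by 1.7 kcal/mol. For the third, at B3LYP-D3(BJ)/def2-SVP, in electronic energy, a conductor-like polarizable continuum model of toluene in place of the gas phase raises the barrier, counted from the separated molecules, by 1.4 kcal/mol. For the fourth, at B3LYP-D3(BJ)/def2-SVP, in electronic energy, the SMD (solvation model based on density) continuum model of toluene in place of the gas phase moves the barrier, counted from the separated molecules, by 0.8 kcal/mol: the two values count as about the same.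

The path leads to `CC(=O)N1C=C(c2ccc(Cl)cc2)CN1C`. The step has a reaction energy of -61.6 kcal/mol in electronic energy between the minima at the two ends of the path at B3LYP-D3(BJ)/def2-SVP in the gas phase. It also has a reaction energy of -60.3 kcal/mol in electronic energy between the minima at the two ends of the path at ωB97M-V/def2-TZVP//B3LYP-D3(BJ)/def2-SVP in the gas phase. The two sides show a reaction energy of -63.9 kcal/mol in electronic energy between the separate, relaxed molecules of the two sides at ωB97M-V/def2-TZVP//B3LYP-D3(BJ)/def2-SVP in the gas phase. The blind forecast of -52.0 kcal/mol for the reaction energy in electronic energy between the separate, relaxed molecules of the two sides at ωB97M-V/def2-TZVP//B3LYP-D3(BJ)/def2-SVP in the gas phase lies 11.9 kcal/mol over the calculated value.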